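`Cl[C:5]([CH:3]=[CH2:9])=[CH2:1].O=C1C[C:7](=[CH2:6])C(=O)O1`

Two bonds have to be made, C9-C6 and C1-C7, and no bond has to be broken outright. Three drawn double bonds have to give way instead: C9-C3 drops to a single bond, C5-C1 drops to a single bond and C6-C7 drops to a single bond. In the same step C3-C5 rises to a double bond. Written out for the chloro member, the reaction is `Cl[C:5]([CH:3]=[CH2:9])=[CH2:1].O=C1C[C:7](=[CH2:6])C(=O)O1>>O=C1C[C@:7]2(C(=O)O1)[CH2:1][C:5](Cl)=[CH:3][CH2:9][CH2:6]2`. The partner of the diene in all four members is `[CH2:6]=[C:7]1CC(=O)OC1=O`, a five-membered ring with two carbonyl groups and with C6 as a methylene group double-bonded to C7. The pairing can be read off the labels: C1, the diene end beside C5, goes onto C7, the ring carbon, and C9, the other diene end, goes onto C6, the terminal methylene. At the transition state the reacting atoms C1, C5, C3, C9, C6 and C7 form a ring of six atoms. The product carries a six-membered ring that shares C7 with the old five-membered ring, and C7 ends up with four carbon neighbours.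

Only one thing differs from member to member: the group on C5. The chloro member starts from `[CH2:9]=[CH:3][C:5](=[CH2:1])Cl`, the methyl member from `[CH2:9]=[CH:3][C:5](=[CH2:1])C`, the bromo member from `[CH2:9]=[CH:3][C:5](=[CH2:1])Br` and the fluoro member from `[CH2:9]=[CH:3][C:5](=[CH2:1])F`. Their products are `O=C1C[C@:7]2([CH2:6][CH2:9][CH:3]=[C:5](Cl)[CH2:1]2)C(=O)O1`, `C[C:5]1=[CH:3][CH2:9][CH2:6][C@@:7]2(CC(=O)OC2=O)[CH2:1]1`, `O=C1C[C@:7]2([CH2:6][CH2:9][CH:3]=[C:5](Br)[CH2:1]2)C(=O)O1` and `O=C1C[C@:7]2([CH2:6][CH2:9][CH:3]=[C:5](F)[CH2:1]2)C(=O)O1`, in the same order, each with the group still on C5, now at one end of the double bond between C5 and C3. C5 itself takes up neither new bond. It is joined to C1, one of the two diene carbons that does, and it is two bonds away from C9, the other. Sorted by the atom bound to C5, the chloro, bromo and fluoro members put a halogen there and the methyl member puts a carbon there. Everything else, including the second reactant and the ring of six atoms, is common to all four.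

What I want to know, as the person picking the diene, comes down to three things. How high is the barrier for each group? Which other quantity changes from member to member along with that barrier? And do the two new bonds respond in the same way to a group standing beside C1?

One word on the numbers before any of them appears: what follows is electronic energy at ωB97M-V/def2-TZVP on geometries from B3LYP-D3(BJ)/def2-SVP in the gas phase wherever nothing else is named, with each barrier counted from the separated molecules. The members are compared by their endo transition states, and the exo ones are left out. How high, then, is the climb for each diene? In rising order of the barrier in electronic energy above the separated molecules at ωB97M-V/def2-TZVP//B3LYP-D3(BJ)/def2-SVP in the gas phase: the methyl member, 16.2 kcal/mol; the bromo member, 18.0 kcal/mol, and the chloro member, 18.1 kcal/mol, and the fluoro member, 18.8 kcal/mol, about the same. All four sit within a range of 2.6 kcal/mol between the lowest and the highest value of the barrier in electronic energy above the separated molecules at ωB97M-V/def2-TZVP//B3LYP-D3(BJ)/def2-SVP in the gas phase in the series. Beside it stands a range of 3.2 kcal/mol between the lowest and the highest value of the barrier in electronic energy above the separated molecules at B3LYP-D3(BJ)/def2-SVP in the gas phase in the series.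

The first quantity to set next to these barriers is the reaction energy. All four products hold the same two new bonds and the same rings, and they differ by the group on C5. What does each member give back on closing the ring? In rising order of the reaction energy in electronic energy between the separate, relaxed molecules of the two sides at ωB97M-V/def2-TZVP//B3LYP-D3(BJ)/def2-SVP in the gas phase: the bromo member, -48.5 kcal/mol, and the methyl member, -48.5 kcal/mol, and the chloro member, -48.3 kcal/mol, about the same; the fluoro member, -46.1 kcal/mol.

The next quantity is a charge at the transition state. The group stands on C5. The atom next door that takes a new bond is C1. What does each group leave on that carbon? The charges are IAO charges and the bond orders are of Wiberg's kind, in the IAO basis, at B3LYP-D3(BJ)/def2-SVP. In rising order of the charge on C1 at the transition state: the fluoro member, -0.32 e; the chloro member, -0.28 e, and the bromo member, -0.27 e, and the methyl member, -0.26 e, about the same. Away from the group, on the other three carbons that take new bonds, the calculation finds a charge of -0.24 e on C9 at the transition state of the methyl member, a charge of -0.24 e on C6 and a charge of -0.08 e on C7. The same three atoms carry a charge of -0.23 e on C9 at the transition state of the fluoro member, a charge of -0.25 e on C6 and a charge of -0.07 e on C7.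

Now the two new bonds themselves. The diene has two different ends in every member, with C1 bonded to C5 and C9 bonded to C3. Which of the two bonds has come further at the transition state? At the transition state of the chloro member, C1-C7 is less advanced than C9-C6. C9-C6 has covered 44% of the way to its product bond order at the transition state of the chloro member, and C1-C7 has covered 25% of the way to its product bond order. Swap the group for methyl and look again: at the transition state of the methyl member, C9-C6 is further along than C1-C7. C9-C6 has covered 46% of the way to its product bond order at the transition state of the methyl member, and C1-C7 has covered 23% of the way to its product bond order. With bromine on C5, at the transition state of the bromo member, C9-C6 is further along than C1-C7. C9-C6 has covered 44% of the way to its product bond order at the transition state of the bromo member, and C1-C7 has covered 25% of the way to its product bond order. With fluorine on C5, at the transition state of the fluoro member, C1-C7 is less advanced than C9-C6. C9-C6 has covered 46% of the way to its product bond order at the transition state of the fluoro member, and C1-C7 has covered 25% of the way to its product bond order.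

How wide is the gap still open at the new bond to C7? The optimised structures have a C1-C7 distance of 2.48 Å at the transition state of the chloro member and a C1-C7 distance of 2.52 Å at the transition state of the methyl member. Next come a C1-C7 distance of 2.49 Å at the transition state of the bromo member and a C1-C7 distance of 2.51 Å at the transition state of the fluoro member.

Where along the path do these transition states stand? The transition state is early in all four members.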